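Read from the left of `[H]/N=[C:6](N)\[N+:7](=[N:5]/[H])[NH-:1]>>[H]/N=[C:6](/N)[NH:1]/[N:7]=[N:5]/[H]`, C6 carries an imine nitrogen and an amino group, and its third neighbour is N7. The bonds that change in this step: a carbon-nitrogen bond forms and a carbon-nitrogen bond breaks; the members of its class, steps that start from one molecule, drawn from two public data sets and recomputed here, share this pattern. For the class it counts which bonds change and which of them share an atom, nothing else in the molecule; no member has more than 9 non-hydrogen atoms.

What does the reactant hold? The molecule `[H]/N=[C:6](N)\[N+:7]([NH-:1])=[N:5]/[H]` has six non-hydrogen atoms, one carbon and five nitrogens, and no ring. N7 is the branch point: its three neighbours are C6, N5 and N1, and it carries the formal positive charge. N5 is joined to N7 by a double bond and bears one hydrogen. N1 is a terminal nitrogen, joined to N7 by a single bond; it bears one hydrogen and carries the formal negative charge.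

Which bonds change between these atoms? N1-C6 forms, a new bond from the terminal nitrogen to the carbon. C6-N7 breaks. C6 thereby exchanges its nitrogen partner N7 for N1, the atom right next to N7.

What is new in the product? In `[H]/N=[C:6](/N)[NH:1]/[N:7]=[N:5]/[H]` the new bond ties N1 to C6, and N1 now bears C6, N7 and one hydrogen. The formal charges of N1 and N7 are gone. N7 now has two neighbours, N1 and N5.

In this class one molecule passes through the saddle point; its barriers here are measured from the minimum at the reactant end of the path, at B3LYP-D3(BJ)/def2-SVP, on that level's own geometries and harmonic frequencies, the gas ideal at 1 atm, 298.15 K. To reach a free energy of activation the electronic barrier is corrected for zero-point energy, for thermal enthalpy and, through minus the temperature times its change, for entropy. In electronic energy the barrier is 42.8 kcal/mol, in free energy 39.0 kcal/mol: this step's correction comes to -3.8 kcal/mol. One molecule keeps its translation and nearly all its rotation: the entropy term alone comes to -0.9 kcal/mol. Over 49 counted steps of the class: a median correction of -1.8 kcal/mol, -3.2 kcal/mol to -1.0 kcal/mol for four in five; this step's correction lies under that range. The rule to carry over: electronic barrier less 1.8 kcal/mol gives the barrier in free energy, within 1.4 kcal/mol for at least four in five counted steps. What the median correction gives here, 41.0 kcal/mol, misses the computed 39.0 kcal/mol by 2.0 kcal/mol: outside the margin.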